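`[CH2:3]=[S+:2][O-:4].[CH:6]#[CH:1]>>[CH2:3]1[S:2][O:4][CH:1]=[CH:6]1`

`C[C:3](C)=[S+:2][O-:4].[CH:6]#[CH:1]>>C[C:3]1(C)[S:2][O:4][CH:1]=[CH:6]1`

Each of the two reactions drawn here, read from left to right, is a 1,3-dipolar cycloaddition of a sulfine (a thiocarbonyl oxide) to an alkyne.

The single change between the two structures sits on C3: the hydrogen member carries two hydrogen atoms there, the methyl member two methyl groups. In each member the sulfine is a chain of C3, S2 and O4, with a double bond C3-S2, a formal positive charge on S2 and a formal negative charge on O4. The partner in both is the alkyne ethyne, with the triple bond C6-C1 and one hydrogen on each carbon. Two new bonds form, C3-C6 and O4-C1, and no drawn bond breaks. C3-S2 drops to a single bond, and C6-C1 drops to a double bond. C3, the atom with the changed group, is an end of the new bond C3-C6. Each product is a neutral five-membered ring of C3, S2, O4, C1 and C6.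

A gap is called only where it is larger than 1.0 kcal/mol; the kind of energy and the medium stay the same throughout: electronic energy, in the gas phase; either member's barrier starts from the separated molecules; the geometries come from B3LYP-D3(BJ)/def2-SVP for both levels. At M06-2X/def2-TZVP one finds a barrier of 21.4 kcal/mol for the hydrogen member and of 24.5 kcal/mol for the methyl member, a gap of 3.1 kcal/mol with the hydrogen member as the lower. The hydrogen member comes to a barrier of 21.7 kcal/mol at ωB97M-V/def2-TZVP, the methyl member to one of 24.2 kcal/mol; the gap is 2.5 kcal/mol, and the lower barrier is the hydrogen member's. Going from M06-2X/def2-TZVP to ωB97M-V/def2-TZVP, the barrier of the hydrogen member moves by +0.3 kcal/mol, that of the methyl member by -0.3 kcal/mol; taken as the methyl member's barrier less the hydrogen member's, the gap is +3.1 kcal/mol at M06-2X/def2-TZVP and +2.5 kcal/mol at ωB97M-V/def2-TZVP, a move of 0.6 kcal/mol. Over 566 counted pairs, made of 461 reactions of this class, the same change of level moves a barrier by 0.6 kcal/mol in the median and a pair's gap by 0.2 kcal/mol, sizes without sign; eight of ten gaps move by 0.5 kcal/mol or less; where the gap is called at M06-2X/def2-TZVP, in 259 pairs, the order holds at ωB97M-V/def2-TZVP in 251, turns in none and is too close to call in 8; this pair is among those counted. If a further pair of this class is in question, the gap at ωB97M-V/def2-TZVP is estimated as the gap at M06-2X/def2-TZVP, plus or minus 0.5 kcal/mol in eight cases of ten; a single barrier is another matter: its median move, 0.6 kcal/mol, is at least twice the gap's, 0.2 kcal/mol; these numbers are on the change of level alone, not on how true either level is. With 0.6 kcal/mol, the move of this pair's gap lies beyond the 0.5 kcal/mol that eight of ten keep; and the order stands: the lower barrier is the hydrogen member's at M06-2X/def2-TZVP and at ωB97M-V/def2-TZVP.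

How often such an estimate holds was counted on some computed cases of the class; for further cases it may hold less often.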